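What has to be known before anything else is what is drawn: `C(=C\C1C[C@@H](ON=1)C[C@@H](C(=O)O)NC(=O)c1ccc(-[c:2]2[n:3][n:9][c:6]([n:8][n:10]2)C)cc1)/C(=O)O.[CH:4](OC)=[CH2:11]>>OC(=O)[C@@H](NC(=O)c1ccc(cc1)[C@@:2]12[N:3]=[N:9][C@@:6](C)([C@@H:4]([CH2:11]1)OC)[N:8]=[N:10]2)C[C@H]1CC(=NO1)/C=C/C(O)=O`.

The forecaster reasoned that the electron-poor tetrazine ring should take up the alkene through its ring carbons C2 and C6. It reasoned that the electron-rich methyl vinyl ether would serve as the two-atom partner. What would set the two ends of the alkene apart? The forecaster argued that the methoxy group should push electron density onto C11 and make it the nucleophilic end. The forecaster expected cationic character to develop on C4.

And the ring carbons, what would tell them apart? The forecaster judged C2 to be the more electrophilic because the aryl group could stabilise negative charge in the ring. The forecaster judged C6 to be less electrophilic because it expected only weak donation from the methyl group. It also thought that the methyl and methoxy groups would get in each other's way at the C6-C4 end. The forecaster concluded that C2-C11 should be the shorter contact at the saddle point, and that C6-C4 should be clearly longer.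

What then of the height of the barrier? The forecaster thought that tetrazines should react readily. It reasoned that a plain vinyl ether would be an unremarkable partner for the ring. The forecaster argued that the ring would pay for giving up its delocalised bonding. It expected the methyl and aryl groups to activate the ring less than strong acceptors would. The forecaster assumed that counting from the bound partners would add to the barrier. It reasoned that charge separation would go unaided in the gas phase.

What can be read from the drawing with no reasoning at all? C2 bears the aryl ring and C6 bears the methyl group. C4 bears the methoxy group, and C11 is the methylene end. Between the two drawn sides, C2-C11 and C6-C4 form. C11-C4 becomes a single bond, and N8-N10 and N3-N9 rise to double bonds.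

Read left to right, the step is a cycloaddition of an alkene to a tetrazine, as far as the bicycle that still holds nitrogen.

Everything else has to come from numbers, and a sceptic asks where they come from.

Behind energies and coordinates stands OrbMol v2 (a neural network potential). The potential was fitted to ωB97M-V with def2-TZVPD. Geometries and energies both carry a correction from a small network trained on related steps at the potential's target DFT level. The scale is gas-phase electronic energy, from the partners' complex.

How high, then, does the step reach? The calculation yields a barrier of 22.2 kcal/mol. The blind forecast of 17.0 kcal/mol for the barrier proved 5.2 kcal/mol too low. The barrier is counted from a single conformer and arrangement of the partners, and a lower one is not ruled out.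

And what separates the two sides of the step? Here the answer is an energy of reaction of -10.3 kcal/mol from the first minimum to the last.

How far has each bond changed at the saddle point? That needs a definition before it needs a number. Bond orders (Wiberg) and charges are from GFN2-xTB.

The two new bonds come to a bond order of 0.41 for C2-C11 at the saddle point and a bond order of 0.26 for C6-C4. The alkene bond stands at a bond order of 1.43 for C11-C4. Around C2 the ring has a bond order of 1.19 for N10-C2 and a bond order of 1.17 for C2-N3. Around C6 it has a bond order of 1.24 for C6-N8 and a bond order of 1.24 for C6-N9. The two nitrogen pairs show a bond order of 1.54 for N8-N10 and a bond order of 1.56 for N3-N9.

Which way has charge moved between the partners? The substrate has taken up electron density at the saddle point, and the methyl vinyl ether has given up electron density at the transition state.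

That leaves the distances, and a distance means little without a yardstick. The calculation supplies one in C2-C11 at 1.55 Å in the path's last minimum and C6-C4 at 1.56 Å in the path's last minimum.

How close are the carbons at the saddle point? For the bond to the aryl-bearing carbon, the computed structure has C2-C11 at 2.00 Å at the saddle. The guess of 2.05 Å for C2-C11 proved 0.05 Å too long.

The remaining distance, at the methyl-bearing carbon, is C6-C4 at 2.20 Å at the saddle. The guess of 2.45 Å for C6-C4 was 0.25 Å too long.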